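In `COC(OC)[CH2:4][CH2:3][N+:7](C)(C)[CH2-:8]>>C[N:7](C)[CH3:8].COC(OC)[CH:4]=[CH2:3]` the bonds to be made and broken carry labels on their heavy atoms: H4-C8 forms, while H4-C4 and C3-N7 break. As drawn, from left to right, this step is an alpha',beta elimination of a free ammonium ylide over five centres, the ylide carbon taking the beta hydrogen, giving an alkene and a tertiary amine. The reactant `COC(OC)[CH2:4][CH2:3][N+:7](C)(C)[CH2-:8]` is a neutral molecule with two formal charges: N7 is a quaternary nitrogen with a positive charge, and C8, bonded to it, is a methylene carbon with a negative charge. N7 also carries two methyl groups and the methylene carbon C3. C3 is bonded to C4, which bears H4 and a second hydrogen. C4 is also bonded to a carbon that carries two methoxy groups and one hydrogen. Between C8 and H4 in the reactant lie N7, C3 and C4. Loss of C3-N7 separates the reactant into two molecules. In the tertiary amine `C[N:7](C)[CH3:8]`, C8 is a methyl group with the former H4 as its third hydrogen, and N7 holds three methyl groups and no formal charge. In the alkene `[CH2:3]=[CH:4]C(OC)OC`, C4-C3 rises to a double bond, C3 is a terminal methylene carbon, and C4 bears one hydrogen. Both barriers count from the reactant at its lowest located minimum, at B3LYP-D3(BJ)/def2-SVP in the gas phase, with geometries and harmonic frequencies of that level; in this class one molecule passes through the saddle point. At absolute zero the vibrations still hold energy, the zero-point energy; its change up to the saddle point corrects the electronic barrier. This step shows 4.7 kcal/mol as electronic barrier and 3.3 kcal/mol with zero-point energy, hence a correction of -1.4 kcal/mol. 35 of this class's steps give a median correction of -3.2 kcal/mol; their middle four fifths span -4.0 kcal/mol to -1.6 kcal/mol; the step told here lies over that range. With only the electronic barrier of a further step in hand: take off 3.2 kcal/mol, keep 1.6 kcal/mol as margin; at least four of five counted steps lay inside. What the median correction gives here, 1.5 kcal/mol, misses the computed 3.3 kcal/mol by 1.8 kcal/mol: outside the margin.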